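`C[C:2]#[N+:1][S-:9].C[N:3]=[CH2:5]`

Here is your step, and you begin with the two bonds it has to make, C2-C5 and S9-N3: `C[C:2]#[N+:1][S-:9].C[N:3]=[CH2:5]>>C[C:2]1=[N:1][S:9][N:3](C)[CH2:5]1`. The step drawn here, read from left to right, is a 1,3-dipolar cycloaddition of a nitrile sulfide to an imine. This way round is one of two ways in which these two partners could add; calculation alone does not settle which way such partners take in an experiment. What do you have on the left? The nitrile sulfide has C2 triple-bonded to N1, with a formal plus charge on N1 and a formal minus charge on S9, which is bonded to N1 alone. C2 carries a methyl group. The imine has C5 double-bonded to N3: C5 is a methylene end, and N3 carries a methyl group. And on the right? The product is one five-membered ring. Its atoms in order are C2, N1, S9, N3 and C5, and it carries no formal charges. What is gone? No pair of atoms comes apart: C5-N3 drops to a single bond, and C2-N1 drops to a double bond. A reaction energy is the difference between the separate, relaxed molecules of the two sides; both levels are run on one set of geometries, from B3LYP-D3(BJ)/def2-SVP; the comparison is of electronic energies in the gas phase. From M06-2X/def2-TZVP to ωB97M-V/def2-TZVP this step's reaction energy goes from -33.1 kcal/mol to -38.0 kcal/mol; that is a shift of -4.9 kcal/mol. In this class, with 69 steps counted, the median shift is -4.5 kcal/mol and eight of ten fall between -5.3 kcal/mol and -3.7 kcal/mol; this step, not one of those counted, lies inside that span. For a further step of this class, the class's rule gives its reaction energy at ωB97M-V/def2-TZVP as the one at M06-2X/def2-TZVP less 4.5 kcal/mol, usually to within 0.8 kcal/mol, that span's farthest reach from its median; that margin is on the change of level alone. Worked on this step, -33.1 kcal/mol less 4.5 kcal/mol makes -37.6 kcal/mol; at ωB97M-V/def2-TZVP the calculation gives -38.0 kcal/mol, 0.4 kcal/mol away, inside the margin.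

How often such an estimate holds was counted on some computed cases of the class; for further cases it may hold less often.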